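`COC/[C:4](C)=[S+:1]/[O-:3].COC(=O)[CH:9]=[CH2:6]>>COC[C@@:4]1(C)[S:1][O:3][C@@H:9](C(=O)OC)[CH2:6]1`

`C/[C:4](C1CC1)=[S+:1]\[O-:3].COC(=O)[CH:9]=[CH2:6]>>COC(=O)[C@@H:9]1[O:3][S:1][C@:4](C)(C2CC2)[CH2:6]1`

The pair shown is made of two reactions of a single class: from left to right as drawn, a 1,3-dipolar cycloaddition of a sulfine (a thiocarbonyl oxide) to an alkene each time.

Both members use the same alkene: C9 carries the methyl ester group and C6 is the methylene end. Both also use a sulfine in which C4 is double-bonded to S1, S1 carries O3, and C4 carries a methyl group; S1 has a formal plus charge and O3 a formal minus charge. That sulfine and the alkene make up the left-hand side of each reaction. The right-hand side of each is one neutral molecule, a five-membered ring of C4, S1, O3, C9 and C6 in that order. The ring has two bonds that the left-hand side lacks: C4-C6 forms and O3-C9 forms. C4-S1 drops to a single bond, and C6-C9 drops to a single bond. The formal charges on S1 and O3 are gone. The one changed group sits on C4, an atom whose bonds change, on both sides of each reaction. In the methoxymethyl member it is a methoxymethyl group, tied to C4 through its methylene carbon, with the ether oxygen on that carbon. In the cyclopropyl member it is a cyclopropyl group, tied to C4 through one of its ring carbons.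

What is compared throughout is the electronic reaction energy in the gas phase; reactants and products keep the structures optimised at B3LYP-D3(BJ)/def2-SVP, at whichever level their energy is computed; a difference of 1.0 kcal/mol or less is too close to call; above that, the lower reaction energy is the more negative or less positive one; for both members the reaction energy is taken between the separate, relaxed molecules of the two sides, right-hand side less left-hand side.

At B3LYP-D3(BJ)/def2-SVP, -38.8 kcal/mol is computed as the reaction energy of the methoxymethyl member, -37.6 kcal/mol as that of the cyclopropyl member: a difference of 1.2 kcal/mol, and the methoxymethyl member lies lower.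

For the reaction energy at B3LYP-D3(BJ)/def2-TZVP the calculation returns -20.4 kcal/mol for the methoxymethyl member and -19.2 kcal/mol for the cyclopropyl member; the methoxymethyl member's reaction energy is the lower of the two, by 1.2 kcal/mol.

The cyclopropyl member's reaction energy less the methoxymethyl member's equals the energy of an exchange on paper, in which the cyclopropyl member's reaction runs forwards and the methoxymethyl member's backwards.

As the level changes, the methoxymethyl member's reaction energy shifts by +18.4 kcal/mol, the cyclopropyl member's by +18.4 kcal/mol: the difference stays at +1.2 kcal/mol, the same to the tenth.

In this class, where 480 pairs of 376 reactions are counted, one reaction energy shifts by 18.3 kcal/mol and a pair's difference by 0.6 kcal/mol (median sizes); in eight pairs out of ten the difference changes by 1.5 kcal/mol at most; ranking is possible at B3LYP-D3(BJ)/def2-SVP for 374 pairs: at B3LYP-D3(BJ)/def2-TZVP the ranking comes out the same in 329, opposite in 2, too close to call in 43; that count includes this pair.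

For one more pair from the class, the difference at B3LYP-D3(BJ)/def2-TZVP can be put equal to the one at B3LYP-D3(BJ)/def2-SVP, a rule that is off by 1.5 kcal/mol or less eight times out of ten; in 329 of the 374 ranked pairs the lower member stays the same; one reaction energy alone shifts by 18.3 kcal/mol in the median, at least double the 0.6 kcal/mol of a difference; what is measured is the change of level, not the error of either level.

The rule holds exactly here: the difference is the same to the tenth at both settings; and the methoxymethyl member keeps the lower reaction energy from B3LYP-D3(BJ)/def2-SVP to B3LYP-D3(BJ)/def2-TZVP.

How often such an estimate holds was counted on some computed cases of the class; for further cases it may hold less often.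

With the geometries unchanged, a better level, ωB97M-V/def2-TZVP, gives reaction energies of -31.3 kcal/mol for the methoxymethyl member and -30.4 kcal/mol for the cyclopropyl member.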